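Student: How do I work out what the transition state of this reaction looks like and how high it lies?

Here is the problem. Take the reaction `C[C:7](=O)[OH:2].[H]/N=[CH:1]/N>>[H]/N=[C:1](/N)[C:7](C)=O.[OH2:2]`. How high is the barrier, and how long are the four changing bonds at the transition state? The energies are electronic energies at B3LYP-D3/TZVP in the gas phase, each side as the set optimised it, each molecule on its own: the energies and the saddle point come from the RGD1 data set, which assigned the saddle point to this reaction with a trained classifier and reports no path followed from it at a DFT level. Ours are the bond orders (Wiberg, IAO basis) and the IAO charges, at B3LYP-D3(BJ)/def2-SVP on the set's geometries.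

Begin with the drawn structures. In `C[C:7](=O)[OH:2]` the carbonyl carbon C7 carries a methyl group, the carbonyl oxygen and the hydroxyl oxygen O2. In `[H]/N=[CH:1]/N` the carbon C1 carries the imine nitrogen, the amino group and the hydrogen H1. In the product `[H]/N=[C:1](/N)[C:7](C)=O` C1 holds the acetyl carbon C7 where H1 stood, and the former H1 sits on O2 in `[OH2:2]`. So C7-C1 forms and O2-H1 forms, while C1-H1 breaks and C7-O2 breaks.

What kind of transition state does that ask for? The four reacting atoms C1, H1, O2 and C7 form a ring of four atoms.

How long are the four bonds of that ring? The optimised saddle point has lengths of 2.15 Å for C7-C1 and 1.22 Å for O2-H1 and 1.42 Å for C1-H1 and 1.84 Å for C7-O2 at the transition state.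

How far has each bond changed there? On the two breaking bonds against the new carbon-carbon bond: C1-H1 is further along than C7-C1 at the transition state, and C7-O2 is further along than C7-C1 at the transition state. Over all four, on average the four forming and breaking bonds stand at 49% of their change in bond order at the transition state, and the saddle point is central.

How high is the climb? The calculation finds a barrier above the separate reactants that comes to 62.7 kcal/mol. How do the two sides compare? The balance is a 1.0 kcal/mol reaction energy. The back reaction has a 61.7 kcal/mol reverse barrier above the separate products.

In short: a barrier of 62.7 kcal/mol above the separate reactants at B3LYP-D3/TZVP; C7-C1 at 2.15 Å and O2-H1 at 1.22 Å and C1-H1 at 1.42 Å and C7-O2 at 1.84 Å at the transition state. A second calculation, at the more reliable ωB97M-V/def2-TZVP//B3LYP-D3(BJ)/def2-SVP and with each molecule at its lowest located minimum, gives this step a forward barrier of 74.7 kcal/mol.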